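`C[C:8](C)=[CH:4][N:2]=[C:9]=N`

Two methyl groups sit on C8 and one hydrogen on C4 in the step `C[C:8](C)=[CH:4][N:2]=[C:9]=N>>[H]/N=[C:9]1\[N:2]=[CH:4][C:8]1(C)C`. In this step a carbon-carbon bond forms, a carbon-nitrogen single bond becomes a double bond, a carbon-carbon double bond becomes a single bond and a carbon-nitrogen double bond becomes a single bond; the steps of its class, steps that start from one molecule, taken from a public data set and computed anew, all share this pattern of bonds between the same elements. The class takes in which changing bonds share an atom and leaves out all else in a structure; in size the members go up to 10 non-hydrogen atoms. The reactant `C[C:8](C)=[CH:4][N:2]=[C:9]=N` is an open chain, a carbodiimide with an alkene on one of its nitrogens. C8 and C4 share a carbon-carbon double bond, and a single bond joins C4 to N2. N2 and C9 share a double bond, and C9 carries a second double bond to a terminal nitrogen that bears one hydrogen. N2 bears no hydrogen and has the chain atoms C4 and C9 as its two neighbours. C8 and C9 stand at the two ends of the stretch that reacts, with C4 and N2 between them, and in the reactant these two carbons are not bonded to each other. The new bond C8-C9 forms, and at the saddle point the reacting atoms form a ring of four atoms. C8-C4 drops to a single bond, C4-N2 rises to a double bond, and N2-C9 drops to a single bond. What is new in the product `[H]/N=[C:9]1\[N:2]=[CH:4][C:8]1(C)C` is a closed ring of four atoms, in which C8 has four single bonds and C9 holds its imine nitrogen outside the ring. Barriers from the minimum at the reactant end of the path, in electronic energy, in the gas phase, on geometries optimised at B3LYP-D3(BJ)/def2-SVP. 47.7 kcal/mol at M06-2X/def2-TZVP, 44.9 kcal/mol at ωB97M-V/def2-TZVP: this step's barrier moves by -2.8 kcal/mol between the two. The 289 steps of its class computed alike show -2.1 kcal/mol in the median for that change, eight of ten between -2.8 kcal/mol and -1.5 kcal/mol: this step lies at the lower edge of that span. Take the barrier at M06-2X/def2-TZVP of a next step computed alike and add the median of its class; the barrier at ωB97M-V/def2-TZVP should lie within 0.7 kcal/mol of that: eight of ten or more of the counted steps lay inside. 2.8 kcal/mol is this step's miss with nothing added, 0.7 kcal/mol its miss with the median added (47.7 kcal/mol gives 45.6 kcal/mol, against 44.9 kcal/mol at ωB97M-V/def2-TZVP); the second is within the allowance. This step is one of the 289 steps counted.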